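Question: what numbers can be quoted as the barrier when the ethoxide ion `CC[O-:3]` displaces bromide from `CC[CH:1]([Br:7])CC`, and what does each of them mean?

Start from the drawn structures. The reacting carbon C1 carries two ethyl groups, one hydrogen and the bromine Br7. The oxygen O3 bears the formal negative charge and sits on an ethyl group of its own. In the one step O3-C1 forms and C1-Br7 breaks, giving the ether `CCOC(CC)CC` and free bromide.

The forecaster reasoned that the two alkyl groups on the reacting carbon would hamper the approach of the oxygen from the side opposite the bromine. It reasoned that the alkoxide would stay reactive in a polar aprotic medium, and that bromide should leave readily. On balance the forecaster expected the hampered approach to decide the height of the barrier. For the reaction energy the forecaster argued that a weak bond to bromine would be traded for an ether bond, and that the charge should end on a more stable anion. It thought the continuum would damp part of that release.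

Now the convention: energies are given in electronic energy at ωB97M-V/def2-TZVP//B3LYP-D3(BJ)/ma-def2-SVP (with p functions on hydrogen) in a conductor-like polarizable continuum model of acetonitrile, unless something else is named, and a barrier is counted from the separated molecules; the geometries were optimised in that medium too. For the saddle point the calculation gives a barrier in electronic energy above the separated molecules at ωB97M-V/def2-TZVP//B3LYP-D3(BJ)/ma-def2-SVP (with p functions on hydrogen) in a conductor-like polarizable continuum model of acetonitrile that comes to 4.7 kcal/mol. The blind forecast of 22.0 kcal/mol for the barrier in electronic energy above the separated molecules at ωB97M-V/def2-TZVP//B3LYP-D3(BJ)/ma-def2-SVP (with p functions on hydrogen) in a conductor-like polarizable continuum model of acetonitrile lies 17.3 kcal/mol over the calculated value. Across the whole step there is a -55.0 kcal/mol reaction energy in electronic energy between the separate, relaxed molecules of the two sides at ωB97M-V/def2-TZVP//B3LYP-D3(BJ)/ma-def2-SVP (with p functions on hydrogen) in a conductor-like polarizable continuum model of acetonitrile. On that quantity, the blind forecast of -20.0 kcal/mol for the reaction energy in electronic energy between the separate, relaxed molecules of the two sides at ωB97M-V/def2-TZVP//B3LYP-D3(BJ)/ma-def2-SVP (with p functions on hydrogen) in a conductor-like polarizable continuum model of acetonitrile lies 35.0 kcal/mol over the calculated value.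

Next, the kind of energy. Zero-point energy is the vibrational energy that a molecule keeps even in its lowest vibrational state. For this step, going from electronic energy to electronic energy with zero-point energy at B3LYP-D3(BJ)/ma-def2-SVP (with p functions on hydrogen) in a conductor-like polarizable continuum model of acetonitrile moves the barrier, counted from the separated molecules, by 0.1 kcal/mol, which counts as about the same. The thermal step to enthalpy comes next: going from electronic energy to enthalpy at B3LYP-D3(BJ)/ma-def2-SVP (with p functions on hydrogen) in a conductor-like polarizable continuum model of acetonitrile moves the barrier, counted from the separated molecules, by 0.2 kcal/mol, which counts as about the same. The free energy is another matter, for going from electronic energy to free energy (harmonic, 1 atm) at B3LYP-D3(BJ)/ma-def2-SVP (with p functions on hydrogen) in a conductor-like polarizable continuum model of acetonitrile raises the barrier, counted from the separated molecules, by 10.1 kcal/mol. With the low modes treated separately, the same saddle point has a barrier in free energy (low modes after Grimme, 1 atm) above the separated molecules at ωB97M-V/def2-TZVP//B3LYP-D3(BJ)/ma-def2-SVP (with p functions on hydrogen) in a conductor-like polarizable continuum model of acetonitrile that comes to 16.1 kcal/mol. Changing the standard state as well leaves a barrier in free energy (low modes after Grimme, 1 M) above the separated molecules at ωB97M-V/def2-TZVP//B3LYP-D3(BJ)/ma-def2-SVP (with p functions on hydrogen) in a conductor-like polarizable continuum model of acetonitrile that comes to 14.2 kcal/mol.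

Finally, the starting point of the count. From where else can the climb be counted? Once the two reactants have met, the step has a barrier in electronic energy above the complex of the two partners at ωB97M-V/def2-TZVP//B3LYP-D3(BJ)/ma-def2-SVP (with p functions on hydrogen) in a conductor-like polarizable continuum model of acetonitrile that comes to 10.4 kcal/mol. From the same zero the saddle point also has a barrier in free energy (low modes after Grimme, 1 atm) above the complex of the two partners at ωB97M-V/def2-TZVP//B3LYP-D3(BJ)/ma-def2-SVP (with p functions on hydrogen) in a conductor-like polarizable continuum model of acetonitrile that comes to 9.8 kcal/mol. At the level of the geometries, counted from the complex of the two partners the barrier in electronic energy at B3LYP-D3(BJ)/ma-def2-SVP (with p functions on hydrogen) in a conductor-like polarizable continuum model of acetonitrile is 3.6 kcal/mol higher than counted from the separated molecules. One caution: in a basis of this size each partner borrows the other's basis functions once the two are close, which lowers the complex and the transition state by a few kcal/mol against the separated molecules (basis-set superposition).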